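`CC(C)/[CH:2]=[S+:9]/[O-:4].C[C:1](C)=[CH:5]CC#N`

Take C2-C5 and O4-C1, the two bonds to be made, and find their atoms in the reaction as drawn: `CC(C)/[CH:2]=[S+:9]/[O-:4].C[C:1](C)=[CH:5]CC#N>>CC(C)[C@@H:2]1[S:9][O:4][C:1](C)(C)[C@H:5]1CC#N`.

As drawn, from left to right, this step is a 1,3-dipolar cycloaddition of a sulfine (a thiocarbonyl oxide) to an alkene.

What has to be broken? No bond breaks outright as drawn. C2-S9 drops to a single bond, and C5-C1 drops to a single bond. S9-O4 is drawn as a single bond on both sides of the arrow.

What are the two molecules? On the left stands the sulfine. Its carbon, C2, carries one hydrogen and an isopropyl group. C2 is double-bonded to S9, which carries the formal positive charge. S9 is bonded to O4, which carries the formal negative charge.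

Its partner is the alkene, with C1 and C5 as the double-bonded carbons. C1 carries two methyl groups. C5 carries one hydrogen and a methylene group that bears the cyano group. The isopropyl and cyano groups stay as drawn on both sides of the arrow.

Which end of the sulfine meets which end of the alkene? C2 meets C5, the carbon with the hydrogen, and O4 meets C1, the carbon with the two methyl groups. At the saddle point the reacting atoms form a ring of five atoms, and the shape is exo.

What is new in the product? A saturated ring of five atoms, with sulfur and oxygen as neighbours and no formal charge left anywhere. C1 now bears O4 beside its two methyl groups, and C2 and C5 are each drawn as stereocentres.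

On geometries from B3LYP-D3(BJ)/def2-SVP throughout: electronic energies in the gas phase, with barriers from the separated molecules.

5.8 kcal/mol at B3LYP-D3(BJ)/def2-SVP, 14.6 kcal/mol at B3LYP-D3(BJ)/def2-TZVP: this step's barrier moves by +8.8 kcal/mol between the two.

The class's own record, 423 steps computed alike: a median move of +9.3 kcal/mol, eight of ten from +7.8 kcal/mol to +11.0 kcal/mol: this step lies inside that span.

A next step of this class computed alike: its barrier at B3LYP-D3(BJ)/def2-SVP plus the class's median, give or take 1.7 kcal/mol, is what to expect at B3LYP-D3(BJ)/def2-TZVP: it held in eight of ten or more of these steps.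

For this step the sum is 15.1 kcal/mol and the barrier at B3LYP-D3(BJ)/def2-TZVP 14.6 kcal/mol: 0.5 kcal/mol apart, within the allowance.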